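Which bonds have to be made and which have to change in `O=[C:7]=[CH:8]Cl.C[C:1]1=[CH:4]C1>>C[C@:1]12C[C@H:4]1[C@H:8](Cl)[C:7]2=O`, and what does the barrier of this step say about a next step of the same class? The step drawn here, read from left to right, is a [2+2] cycloaddition of a ketene with an alkene to a cyclobutanone. C8-C4 and C7-C1 are the two bonds that have to be made. C8-C7 drops to a single bond, and C1-C4 drops to a single bond. No bond breaks outright, and the three-membered ring of the alkene stays intact in the product. The ketene is `O=[C:7]=[CH:8]Cl`. C7 carries the oxygen by a double bond and has a further double bond to C8, and C8 carries one chlorine and one hydrogen. The alkene is `C[C:1]1=[CH:4]C1`, a three-membered ring made up of C1, C4 and a methylene carbon, with the double bond between C1 and C4. C1 carries a methyl group, C4 carries a hydrogen, and both are bonded to the methylene carbon. The pairing as drawn joins the chlorine-bearing carbon C8 to the hydrogen-bearing alkene carbon C4, and the carbonyl carbon C7 to the methyl-bearing alkene carbon C1. The product is `C[C@:1]12C[C@H:4]1[C@H:8](Cl)[C:7]2=O`, drawn with a defined configuration at C1, C4 and C8. Its new ring is four-membered, made up of C1, C4, C8 and C7, and it is fused to the three-membered ring along C1-C4. C7 is now a ketone carbon bonded to C1 and C8, C8 bears chlorine and hydrogen, and C1 bears its methyl group and four carbon neighbours in all.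
Electronic energies in the gas phase, barriers from the separated molecules; both levels on geometries from B3LYP-D3(BJ)/def2-SVP. From M06-2X/def2-TZVP to ωB97M-V/def2-TZVP this step's barrier goes from 16.0 kcal/mol to 15.8 kcal/mol: by -0.2 kcal/mol. That move has a median of +0.1 kcal/mol in its class (87 steps computed alike) and runs from -0.5 kcal/mol to +0.5 kcal/mol in eight of ten: this step lies inside that span. A small median move, +0.1 kcal/mol: what counts on a next step of this class computed alike is the allowance, 0.6 kcal/mol around the barrier at M06-2X/def2-TZVP with the median added: it held in eight of ten or more of these steps. For this step too the sum came within the allowance: 16.1 kcal/mol, 0.3 kcal/mol from its barrier at ωB97M-V/def2-TZVP; without the median added the miss is 0.2 kcal/mol; this step is itself among the 87 steps counted.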